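`C[SiH:9](C)[CH2:1]/[CH:8]=[CH:3]/c1cccc(F)c1`

The bond to make is Si9-C3 and the bond to break is Si9-C1, and you can read both off the reaction as drawn: `C[SiH:9](C)[CH2:1]/[CH:8]=[CH:3]/c1cccc(F)c1>>C[SiH:9](C)[C@H:3](c1cccc(F)c1)[CH:8]=[CH2:1]`. What do you see on the left? Silicon carries two methyl groups and a hydrogen, and it is attached to C1, a methylene end. C1 is joined to C8, and C8 is doubly bonded to C3, which carries the fluorinated ring. Now look to the right. Silicon has kept its two methyl groups and its hydrogen, and it now stands on C3. C1-C8 rises to a double bond, and C8-C3 drops to a single bond. The step drawn here, read from left to right, is a 1,3-silyl shift of an allylsilane.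

Where do the structures come from? The saddle point and the minima on both sides were optimised at B3LYP-D3(BJ)/def2-SVP, and each other level you will meet today is a single point on those geometries. That leaves you with three questions. How high is the barrier at the level of the geometry? What do the other two levels give for this same saddle point? And how far does each of them stand from the geometry's own level?

Before any energy, the convention: barriers are counted from the reactant at its lowest located minimum; unless something else is named they are given in electronic energy, in the gas phase, at B3LYP-D3(BJ)/def2-SVP. Start with the home level, where the calculation finds a barrier in electronic energy above the reactant at its lowest located minimum at B3LYP-D3(BJ)/def2-SVP in the gas phase that comes to 47.9 kcal/mol. Take the same structures to the next hybrid on our list and you get a barrier in electronic energy above the reactant at its lowest located minimum at PBE0-D3(BJ)/def2-SVP//B3LYP-D3(BJ)/def2-SVP in the gas phase that comes to 46.1 kcal/mol. The third level gives a barrier in electronic energy above the reactant at its lowest located minimum at ωB97X-D/def2-SVP//B3LYP-D3(BJ)/def2-SVP in the gas phase that comes to 50.4 kcal/mol.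

What about the two ends of the path? Here you are looking at a reaction energy of 5.5 kcal/mol in electronic energy between the separate, relaxed molecules of the two sides at B3LYP-D3(BJ)/def2-SVP in the gas phase. The second level yields a reaction energy of 5.5 kcal/mol in electronic energy between the separate, relaxed molecules of the two sides at PBE0-D3(BJ)/def2-SVP//B3LYP-D3(BJ)/def2-SVP in the gas phase. The third level yields a reaction energy of 4.6 kcal/mol in electronic energy between the separate, relaxed molecules of the two sides at ωB97X-D/def2-SVP//B3LYP-D3(BJ)/def2-SVP in the gas phase.

Now return to the barrier and take the levels in the same order. Which way does each shift go, and by how much? Going from B3LYP-D3(BJ)/def2-SVP to PBE0-D3(BJ)/def2-SVP//B3LYP-D3(BJ)/def2-SVP, in electronic energy in the gas phase, lowers the barrier, counted from the reactant at its lowest located minimum, by 1.8 kcal/mol. Then, for the third level, going from B3LYP-D3(BJ)/def2-SVP to ωB97X-D/def2-SVP//B3LYP-D3(BJ)/def2-SVP, in electronic energy in the gas phase, raises the barrier, counted from the reactant at its lowest located minimum, by 2.5 kcal/mol.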